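`C[C:4]1=[CH:9]CC[CH:2]=[CH:1]1.CC(=O)OC[CH:5]=[O:3]`

Six atoms form the ring in which the bonds change at the saddle point: C2, C1, C4, C9, O3 and C5. Here is the step as drawn: `C[C:4]1=[CH:9]CC[CH:2]=[CH:1]1.CC(=O)OC[CH:5]=[O:3]>>CC(=O)OC[C@@H:5]1[C@@H:2]2CC[C@@H:9]([C:4](C)=[CH:1]2)[O:3]1`. The step drawn here, read from left to right, is a hetero-Diels-Alder reaction of a diene with a heterodienophile.

I read the left side. The diene `C[C:4]1=[CH:9]CC[CH:2]=[CH:1]1` has its double bonds at C4-C9 and C2-C1, and C1-C4 joins them. A methyl group stands on C4. The heterodienophile `CC(=O)OC[CH:5]=[O:3]` brings the carbonyl bond C5-O3, with the acetoxymethyl group on C5.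

Now the right side, `CC(=O)OC[C@H:5]1[O:3][C@H:9]2CC[C@@H:2]1[CH:1]=[C:4]2C`. Two bonds form: C2-C5 and C9-O3. C5-O3 drops to a single bond. C4-C9 and C2-C1 each drop to a single bond. C1-C4 rises to a double bond.

The saddle point of this path is exo. I take its geometry from B3LYP-D3(BJ)/def2-SVP, and the minima on both sides were optimised there too. Every other level is a single point on those geometries.

How high is the barrier at each level? What is the reaction energy at each? How far does each other level stand from the geometry's own? Energies are given in electronic energy at B3LYP-D3(BJ)/def2-SVP in the gas phase and a barrier is counted from the separated molecules, unless something else is named.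

I start with the geometry's own level, where the calculation gives a barrier that comes to 18.5 kcal/mol in electronic energy above the separated molecules at B3LYP-D3(BJ)/def2-SVP in the gas phase. Next I keep that basis set and leave out the dispersion term, and on those geometries I get a barrier that comes to 27.9 kcal/mol in electronic energy above the separated molecules at B3LYP/def2-SVP//B3LYP-D3(BJ)/def2-SVP in the gas phase. With the dispersion term back, on the other basis set, I have a barrier that comes to 17.5 kcal/mol in electronic energy above the separated molecules at B3LYP-D3(BJ)/6-31G(d)//B3LYP-D3(BJ)/def2-SVP in the gas phase. Next comes a barrier that comes to 24.3 kcal/mol in electronic energy above the separated molecules at M06-2X/6-311+G(d,p)//B3LYP-D3(BJ)/def2-SVP in the gas phase. Beside it stands a barrier that comes to 24.8 kcal/mol in electronic energy above the separated molecules at ωB97X-D/6-311+G(d,p)//B3LYP-D3(BJ)/def2-SVP in the gas phase. My list closes with a barrier that comes to 25.3 kcal/mol in electronic energy above the separated molecules at ωB97M-V/def2-TZVP//B3LYP-D3(BJ)/def2-SVP in the gas phase.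

Now the reaction energies, in the same order. The geometry's own level has a reaction energy that comes to -22.0 kcal/mol in electronic energy between the separate, relaxed molecules of the two sides at B3LYP-D3(BJ)/def2-SVP in the gas phase. With the dispersion term left out, I read a reaction energy that comes to -13.7 kcal/mol in electronic energy between the separate, relaxed molecules of the two sides at B3LYP/def2-SVP//B3LYP-D3(BJ)/def2-SVP in the gas phase. On the other basis set stands a reaction energy that comes to -22.3 kcal/mol in electronic energy between the separate, relaxed molecules of the two sides at B3LYP-D3(BJ)/6-31G(d)//B3LYP-D3(BJ)/def2-SVP in the gas phase. Next comes a reaction energy that comes to -23.2 kcal/mol in electronic energy between the separate, relaxed molecules of the two sides at M06-2X/6-311+G(d,p)//B3LYP-D3(BJ)/def2-SVP in the gas phase. Beside it I put a reaction energy that comes to -21.8 kcal/mol in electronic energy between the separate, relaxed molecules of the two sides at ωB97X-D/6-311+G(d,p)//B3LYP-D3(BJ)/def2-SVP in the gas phase. My list closes with a reaction energy that comes to -22.8 kcal/mol in electronic energy between the separate, relaxed molecules of the two sides at ωB97M-V/def2-TZVP//B3LYP-D3(BJ)/def2-SVP in the gas phase.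

I turn to the shifts of the barrier, again in the same order. For the dispersion term, at B3LYP-D3(BJ)/def2-SVP, in electronic energy, the D3(BJ) dispersion term lowers the barrier, counted from the separated molecules, by 9.4 kcal/mol. For the basis set, going from B3LYP-D3(BJ)/def2-SVP to B3LYP-D3(BJ)/6-31G(d)//B3LYP-D3(BJ)/def2-SVP, in electronic energy in the gas phase, moves the barrier, counted from the separated molecules, by 1.0 kcal/mol: the two values count as about the same. Next, going from B3LYP-D3(BJ)/def2-SVP to M06-2X/6-311+G(d,p)//B3LYP-D3(BJ)/def2-SVP, in electronic energy in the gas phase, raises the barrier, counted from the separated molecules, by 5.8 kcal/mol. Then, going from B3LYP-D3(BJ)/def2-SVP to ωB97X-D/6-311+G(d,p)//B3LYP-D3(BJ)/def2-SVP, in electronic energy in the gas phase, raises the barrier, counted from the separated molecules, by 6.3 kcal/mol. And to close, going from B3LYP-D3(BJ)/def2-SVP to ωB97M-V/def2-TZVP//B3LYP-D3(BJ)/def2-SVP, in electronic energy in the gas phase, raises the barrier, counted from the separated molecules, by 6.8 kcal/mol.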